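Trace the step `CC(=O)[N:4]1[CH2:9][CH:2]=[C:6]1c1ccc(F)cc1>>CC(=O)/[N:4]=[C:6](\c1ccc(F)cc1)[CH:2]=[CH2:9]` along its path from the reactant end to the product end, and give the position of the transition state and the height of the barrier.

The answer starts from the drawing. The reactant `CC(=O)[N:4]1[CH2:9][CH:2]=[C:6]1c1ccc(F)cc1` holds a four-membered ring with one nitrogen and three carbons. N4 carries an acetyl group outside the ring and is bonded to C9 and to C6 inside it. C6 carries a fluorophenyl group and is joined to C2 by a double bond. C2 bears one hydrogen, and C9 is a methylene carbon that links C2 back to N4. Each reacting atom of the ring therefore has a clear neighbour: the acetyl group sits on N4, next to the breaking bond, and the fluorophenyl group sits on C6, next to N4 and C2.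

In the product `[CH2:9]=[CH:2]/[C:6](=[N:4]/C(C)=O)c1ccc(F)cc1` the ring is open. The chain runs C9, C2, C6, N4. The acetyl group stays on N4 and the fluorophenyl group stays on C6.

The step drawn here, read from left to right, is a ring opening of N-acyl-2-azetines to N-acyl-1-azadienes.

Reading the two drawings side by side, N4-C9 breaks, N4-C6 rises to a double bond, C2-C9 rises to a double bond, and C6-C2 drops to a single bond. The bond to watch along the path is N4-C9, the one bond that is drawn as broken.

For all that comes, the level is B3LYP-D3(BJ)/def2-SVP in the gas phase, the energies are given in electronic energy and a barrier is counted from the minimum at the reactant end of the path, unless something else is named. Throughout, by bond order is meant the Wiberg bond order in the IAO basis. The path has a single stage.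

Look at N4-C9 on the climb: at 51% of the stretch of the path in which the bonds change, the electronic energy at B3LYP-D3(BJ)/def2-SVP in the gas phase is 35.1 kcal/mol above the minimum at the reactant end of the path, with N4-C9 at 2.00 Å (bond order 0.62).

Where does the transition state lie? 57% of the stretch of the path in which the bonds change lies before the transition state.

Is that transition state early, central or late? Early or late is judged here by the bond order: the breaking bond has come 48% of its way at the transition state (early under 40%, late over 60%), which makes it central; the place on the way, in per cent of the stretch, is a second measure.

How high is the barrier? The calculation gives a barrier of 35.5 kcal/mol in electronic energy above the minimum at the reactant end of the path at B3LYP-D3(BJ)/def2-SVP in the gas phase, right beside a barrier of 37.5 kcal/mol in electronic energy above the minimum at the reactant end of the path at ωB97M-V/def2-TZVP//B3LYP-D3(BJ)/def2-SVP in the gas phase.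

At what point of the stretch does the breaking bond pass the midpoint of its change? N4-C9 reaches half of its change at 58% of the stretch of the path in which the bonds change.

On the product side of the transition state, look again at N4-C9: at 74% of the stretch of the path in which the bonds change, the electronic energy at B3LYP-D3(BJ)/def2-SVP in the gas phase is 32.0 kcal/mol above the minimum at the reactant end of the path, with N4-C9 at 2.16 Å (bond order 0.32).

At 74% of that stretch the path is not yet at its end: the energy there lies 39.0 kcal/mol above the minimum at the product end of the path. The step has a reaction energy that comes to -7.0 kcal/mol in electronic energy between the minima at the two ends of the path at B3LYP-D3(BJ)/def2-SVP in the gas phase.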